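Which bonds have to be made and broken in `CC[C@:3]1(C2CCC2)[CH2:1][C:5](=O)[O:9]1>>CC[C:3](C1CCC1)=[CH2:1].O=[C:5]=[O:9]`? As drawn, from left to right, this step is a loss of carbon dioxide from a beta-lactone ([2+2] cycloreversion to an alkene). Take what must go: C1-C5 breaks and C3-O9 breaks. What is new on the product side? C1-C3 rises to a double bond, and O9-C5 rises to a double bond.

Now look at the molecules. On the left you have one, `CC[C@:3]1(C2CCC2)[CH2:1][C:5](=O)[O:9]1`, with two rings of four atoms each: the lactone ring, made of one oxygen and three carbons, and a cyclobutyl ring attached to it. What does each reacting atom carry? C3 is bonded to the ring oxygen O9, the methylene carbon C1, an ethyl group and the cyclobutyl group, and it is drawn with a defined configuration. C1 has two hydrogens and is bonded to C3 and C5. C5 is the carbonyl carbon, with a double bond to an oxygen outside the ring and a single bond to O9.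

On the right you have two molecules. `[CH2:1]=[C:3](CC)C1CCC1` is an alkene with a methylene end at C1, and its other alkene carbon, C3, bears the ethyl and cyclobutyl groups. Is C3 still a stereocentre? No: as an alkene carbon it is drawn with no configuration. Finally, `O=[C:5]=[O:9]` is carbon dioxide, with C5 at its centre between O9 and the former carbonyl oxygen.

By reaction energy is meant the difference between the separate, relaxed molecules of the two sides; all energies are electronic energies in the gas phase; both levels are run on one set of geometries, from B3LYP-D3(BJ)/def2-SVP. From B3LYP/def2-SVP to B3LYP-D3(BJ)/def2-SVP this step's reaction energy goes from -8.8 kcal/mol to -4.2 kcal/mol, a shift of +4.6 kcal/mol. Among the 172 steps counted for this class, the same change of level shifts the reaction energy by +4.2 kcal/mol in the median, by +3.4 kcal/mol to +4.8 kcal/mol in eight of ten; this step, one of those counted, lies inside that span. For a further step of this class, the estimate of the reaction energy at B3LYP-D3(BJ)/def2-SVP is the value at B3LYP/def2-SVP plus 4.2 kcal/mol; 0.8 kcal/mol is the margin (how far that span reaches from its median); it is the shift's spread that the margin measures: how near either level comes to the true value is another matter. Applied to this step, the rule turns -8.8 kcal/mol into -4.6 kcal/mol (plus 4.2 kcal/mol); the value computed at B3LYP-D3(BJ)/def2-SVP is -4.2 kcal/mol, a gap of 0.4 kcal/mol, inside the margin.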